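Let us begin with the frontier orbitals of the two molecules on the board today: `[CH2:5]=[N+:9]=[N-:6].FC(F)(F)[C:3]#[N:8]>>FC(F)(F)[C:3]1=[N:8][N:6]=[N:9][CH2:5]1`. Partner A is `[CH2:5]=[N+:9]=[N-:6]`, which bears C5, N6 and N9, and partner B is `[N:8]#[C:3]C(F)(F)F`, which bears C3 and N8. Where do the filled orbitals sit? The calculation places the HOMO of partner A at -6.1 eV at B3LYP-D3(BJ)/def2-SVP and the HOMO of partner B at -10.7 eV at B3LYP-D3(BJ)/def2-SVP. And the empty ones? Here you meet the LUMO of partner A at -1.4 eV at B3LYP-D3(BJ)/def2-SVP and the LUMO of partner B at -0.9 eV at B3LYP-D3(BJ)/def2-SVP. Which filled orbital, then, faces which empty one across the narrower gap? The gap from the HOMO of partner B to the LUMO of partner A at B3LYP-D3(BJ)/def2-SVP, 9.3 eV, is larger than the gap from the HOMO of partner A to the LUMO of partner B at B3LYP-D3(BJ)/def2-SVP, 5.2 eV.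

As drawn, from left to right, this step is a 1,3-dipolar cycloaddition of a diazo compound to a nitrile.

Now read the drawing with me. In partner A the chain runs C5, N9, N6, with N9 in the middle, and C5 carries two hydrogens. In partner B, C3 and N8 share the triple bond, and C3 carries the trifluoromethyl group. Two new bonds have to form, C5-C3 and N6-N8, and they close a ring of five atoms. C5-N9, C3-N8 and N9-N6 all remain in that ring. What becomes of them on the way? Does the path pass through an intermediate? And where between the two ends does the saddle point lie?

Take the geometry of the saddle point: the optimised structure has lengths of 1.99 Å for C5-C3 and 2.45 Å for N6-N8 at the transition state. Put these beside the product end of the path, with a C5-C3 distance of 1.49 Å at the product end of the path and an N6-N8 distance of 1.47 Å. What of the path as a whole? The path runs in one stage, and the saddle point is early.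

How far has each bond changed? You need a definition here: the charges are IAO charges and the bond orders are of Wiberg's kind, in the IAO basis, at B3LYP-D3(BJ)/def2-SVP. The saddle point has C5-C3 with a bond order of 0.42 at the transition state and N6-N8 with a bond order of 0.22. For the bonds that remain in the ring, you find C5-N9 with a bond order of 1.22, C3-N8 with a bond order of 2.51 and N9-N6 with a bond order of 2.42. C5-C3 has covered 41% of the way to its product bond order, and N6-N8 has covered 21% of the way to its product bond order. On average the two forming bonds stand at 31% of their change in bond order.

Which partner gives electrons? Partner A has given up 0.26 e of charge at the transition state, and partner B has taken up 0.26 e of charge at the transition state.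

Now for the energies. Unless something else is named, an energy here is an electronic energy at ωB97M-V/def2-TZVP on geometries from B3LYP-D3(BJ)/def2-SVP in the gas phase, and a barrier is counted from the complex of the two partners. What does it cost to bend each partner into shape? The electronic distortion energy of partner B at B3LYP-D3(BJ)/def2-SVP in the gas phase, 11.7 kcal/mol, is smaller than that of partner A, 16.2 kcal/mol. Once bent, the two partners meet with an electronic interaction energy of -20.7 kcal/mol between the two distorted partners at the transition state at B3LYP-D3(BJ)/def2-SVP in the gas phase. How high is the step? The calculation gives a barrier in electronic energy above the complex of the two partners at ωB97M-V/def2-TZVP//B3LYP-D3(BJ)/def2-SVP in the gas phase that comes to 12.7 kcal/mol. And where does the step end? Its closing figure is a reaction energy in electronic energy between the minima at the two ends of the path at ωB97M-V/def2-TZVP//B3LYP-D3(BJ)/def2-SVP in the gas phase that comes to -20.7 kcal/mol.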